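`CC[C@:8]1(c2ccc(F)cc2)[CH2:6][C:9](=O)[O:2]1>>CC[C:8](c1ccc(F)cc1)=[CH2:6].O=[C:9]=[O:2]`

`CC[C@@:8]1(c2cc(F)cc(F)c2)[CH2:6][C:9](=O)[O:2]1>>CC[C:8](c1cc(F)cc(F)c1)=[CH2:6].O=[C:9]=[O:2]`

The two reactions drawn here belong to one class: read from left to right, each is a loss of carbon dioxide from a beta-lactone ([2+2] cycloreversion to an alkene).

Same in both: a four-membered ring made of C8, C6, C9 and O2, joined through the bonds C6-C8, C6-C9, O2-C9 and C8-O2. C6 is a plain methylene. C9 is the lactone carbonyl carbon, with its exocyclic oxygen, and O2 is the ring oxygen of the ester linkage. C8 is quaternary and carries four different groups: O2, C6, an ethyl group and an aryl ring.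

Reading left to right, C6-C9 breaks and C8-O2 breaks. C6-C8 rises to a double bond, and O2-C9 rises to a double bond. No atom pair that was unbonded in the lactone ends up bonded in the products. Out come carbon dioxide, made of C9, O2 and the carbonyl oxygen, and a terminal alkene, with C6 as its methylene end and C8 carrying the ethyl group and the aryl ring.

The one group that differs is that aryl ring. The 4-fluorophenyl member has one fluorine, on the ring carbon opposite the attachment to C8. The 3,5-difluorophenyl member has two fluorines, on the ring carbons either side of that position. The changed group sits directly on C8, an atom that loses its bond to O2, and the fluorines themselves are further off, out on the aryl ring.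

The numbers compared are barriers at B3LYP-D3(BJ)/def2-SVP in the gas phase; both members' barriers are counted from the reactant at its lowest located minimum; both kinds of energy rest on the geometries computed at B3LYP-D3(BJ)/def2-SVP, and the harmonic frequencies are computed there too; no lower barrier is named where the two lie within 1.0 kcal/mol; 298.15 K and 1 atm, ideal gas, are the conditions of the free energies.

The 4-fluorophenyl member comes to a barrier of 31.1 kcal/mol in electronic energy, the 3,5-difluorophenyl member to one of 34.0 kcal/mol, a gap of 2.9 kcal/mol with the 4-fluorophenyl member as the lower.

For the 4-fluorophenyl member the barrier in free energy is 28.7 kcal/mol, for the 3,5-difluorophenyl member it is 30.6 kcal/mol; the gap is 1.9 kcal/mol, and the lower barrier is the 4-fluorophenyl member's.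

Going from electronic energy to free energy, the barrier of the 4-fluorophenyl member moves by -2.4 kcal/mol, that of the 3,5-difluorophenyl member by -3.4 kcal/mol: the gap (the 3,5-difluorophenyl member's barrier less the 4-fluorophenyl member's) goes from +2.9 kcal/mol to +1.9 kcal/mol and so moves by 1.0 kcal/mol.

With 196 pairs of 106 reactions of this class counted, a single barrier moves by a median of 3.1 kcal/mol, the gap of a pair by a median of 0.3 kcal/mol, signs left aside; eight of ten gaps stay within 0.7 kcal/mol; the order that is called in electronic energy, in 151 pairs, stands in free energy in 142, is turned round in none and is too close to call in 9; this pair is one of those counted.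

If a further pair of this class is in question, the estimate of the gap in free energy is the gap in electronic energy, to within 0.7 kcal/mol in eight cases of ten; the barriers themselves move at least twice as far: 3.1 kcal/mol in the median against 0.3 kcal/mol; none of these numbers says how accurate the harmonic treatment is.

Worked on this pair: a move of 1.0 kcal/mol, beyond the allowance of 0.7 kcal/mol; the order of the two holds, with the 4-fluorophenyl member the lower in electronic energy as in free energy.

How often such an estimate holds was counted on some computed cases of the class; for further cases it may hold less often.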